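Look at the structures with me, and start where the forecaster started. The forecaster pictured a skeletal shuffle in which everything would move at once. Here is the step itself: `N[C@H:3]([OH:8])/[CH:6]=[N:4]\O>>N[C@H:3]1[N:4](O)[C@@H:6]1[OH:8]`. Read the drawing. In `N[C@H:3]([OH:8])/[CH:6]=[N:4]\O` the carbon C3 carries an amino group and the hydroxyl oxygen O8, and next to it stands C6, doubly bonded to N4, which bears a hydroxyl group of its own. In `N[C@H:3]1[N:4](O)[C@@H:6]1[OH:8]` the atoms C3, N4 and C6 make a three-membered ring, and O8 stands on C6. What has to happen to the bonds? C3-N4 forms, C6-O8 forms, C3-O8 breaks.

How did the reasoning go from there? The forecaster thought that O8 would have to bridge the two carbons on its way across. It reasoned that both carbon-oxygen contacts would be stretched in that bridging arrangement. The forecaster argued that the double bond of the oxime would have to be given up as well, and that a neutral molecule with no medium around it should find all this costly. From these thoughts it expected a high barrier.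

What about the amino group? The forecaster reasoned that positive character would build on C3 as the oxygen leaves, and that the lone pair of the amino nitrogen could feed into it. It expected C3-O8 to give way ahead of the other two changes, so that O8 should stand roughly midway between the carbons at the saddle point. The forecaster thought that C3-N4 would trail the others, since the nitrogen should first have to rehybridise, and that this contact would still be long at the top. With the oxygen midway and the nitrogen only partly attached, the forecaster judged that the saddle point would be central.

Now to the optimised geometry. The reacting atoms C3, O8, C6 and N4 form a ring of four atoms at the transition state. Where is the nitrogen? The saddle point has a C3-N4 distance of 2.41 Å at the transition state, set against a C3-N4 distance of 1.49 Å at the product end of the path. On that contact, the blind forecast of 2.00 Å for C3-N4 at the transition state was 0.41 Å too short. And where is the oxygen? You find a C6-O8 distance of 1.66 Å, and the old bond shows a C3-O8 distance of 2.15 Å. The forecast of 1.90 Å for C6-O8 was 0.24 Å too long.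

Lengths tell you where the atoms are; how much bonding is there? A word on conventions: the charges are IAO charges and the bond orders are of Wiberg's kind, in the IAO basis, at B3LYP-D3(BJ)/def2-SVP. For the departing oxygen, C3-O8 has covered 78% of the way to its product bond order at the transition state. For its new attachment, C6-O8 has covered 51% of the way to its product bond order, while for the ring closure C3-N4 has covered 12% of the way to its product bond order. As for the course of the path, the path runs in two stages through a single transition state, with no minimum between them. If you ask for one figure over the whole set, the three forming and breaking bonds have made 47% of their change in bond order on average at the transition state. Regarding the place of the saddle point between the two ends: the blind forecast that the transition state would be central holds: this is a central transition state.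

That leaves the height of the climb. Before you hear it, note that energies are given in electronic energy at M06-2X/def2-TZVP//B3LYP-D3(BJ)/def2-SVP in the gas phase, unless something else is named, and a barrier is counted from the minimum at the reactant end of the path. The calculation gives a 65.1 kcal/mol barrier in electronic energy above the minimum at the reactant end of the path at M06-2X/def2-TZVP//B3LYP-D3(BJ)/def2-SVP in the gas phase. The blind forecast of 50.0 kcal/mol for the barrier in electronic energy above the minimum at the reactant end of the path at M06-2X/def2-TZVP//B3LYP-D3(BJ)/def2-SVP in the gas phase was 15.1 kcal/mol too low.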